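Which bonds change, and between which atoms, in the ring of four reacting atoms at the saddle point of `C[C:2](=O)[CH:3](C)[CH2:1]C>>C/[CH:1]=[CH:3]/C.C[CH:2]=O`?

In this step a carbon-hydrogen bond forms, a carbon-carbon bond breaks, a carbon-hydrogen bond breaks and a carbon-carbon single bond becomes a double bond; the steps of its class, steps that start from one molecule, taken from two public data sets and computed anew, all share this pattern of bonds between the same elements. For the class it counts which bonds change and which of them share an atom, nothing else in the molecule; no member has more than 10 non-hydrogen atoms.

The reactant is a ketone of six carbon atoms, and the four ring atoms lie in one chain of it, running H1, C1, C3, C2. The carbonyl carbon C2 bears a methyl group and the doubly bonded oxygen, and its third neighbour is C3. C3 is a branching point: it bears a methyl group, one hydrogen and C1. C1 is the methylene carbon of the ethyl group on C3, and it bears a methyl group, H1 and one further hydrogen. Between C2 and H1 the reactant has no bond. H1 changes partner: C1-H1 breaks and C2-H1 forms. C3-C2 breaks, and this cuts the one molecule into two. C3-C1 rises to a double bond. The products are the alkene `C/[CH:1]=[CH:3]/C`, in which C1 and C3 each bear one methyl group and one hydrogen, with the methyl groups on opposite sides of the new double bond as drawn, and acetaldehyde `C[CH:2]=O`, in which C2 now bears the former H1 in place of C3.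

In this class one molecule passes through the saddle point; level, geometries and harmonic frequencies: B3LYP-D3(BJ)/def2-SVP; an ideal gas, 298.15 K, 1 atm; barriers count from the minimum at the reactant end of the path. The Gibbs free energy of activation is the electronic barrier plus the changes in zero-point energy and thermal enthalpy, plus the entropy term, which is minus the temperature times the change in entropy. The electronic barrier of this step, 76.3 kcal/mol, becomes 74.5 kcal/mol in free energy: the correction amounts to -1.8 kcal/mol. The class is counted over 270 steps: their median correction is -3.1 kcal/mol, and four in five of them fall between -6.1 kcal/mol and -2.0 kcal/mol; the step told here lies over that range. Taking 3.1 kcal/mol off the electronic barrier of each of these steps gave the one in free energy to within 3.0 kcal/mol in at least four cases in five: the margin to keep. Tried on this step: 76.3 kcal/mol with 3.1 kcal/mol taken off comes to 73.2 kcal/mol; the calculation gives 74.5 kcal/mol: 1.3 kcal/mol off, inside the margin; the margin is the greater distance from the median to an end of the range, so a step past the end nearer the median may still fall inside it.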